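`COc1ccc([Se@@:3]([CH2:7][CH3:4])=[O:8])cc1>>[CH2:4]=[CH2:7].COc1ccc([Se:3][OH:8])cc1`

`CC(=O)c1ccc([Se@:3]([CH2:7][CH3:4])=[O:8])cc1>>[CH2:4]=[CH2:7].CC(=O)c1ccc([Se:3][OH:8])cc1`

The pair shown is made of two reactions of a single class: each time, from left to right as drawn, a selenoxide syn elimination.

The methoxy member and the acetyl member share one reacting core. On the left-hand side of each stands a single molecule in which Se3 carries O8, a benzene ring and an ethyl group; C7 of that ethyl group is bound to Se3, and C4 is its methyl end, with H4 among its hydrogens. On the right-hand side of each stand two molecules: ethene, made of C4 and C7, and a ring-bearing molecule in which Se3 is bound to O8 and O8 to the former H4. The right-hand side has one bond that the left-hand side lacks: H4-O8 forms. H4-C4 and C7-Se3 are gone: each breaks. C4-C7 rises to a double bond, and the selenium-oxygen bond, drawn double on the left, is drawn single on the right. The one group that is changed is the ring substituent: the methoxy member has a methoxy group where the acetyl member has an acetyl group. On both sides of each reaction this group sits on the ring carbon para to the carbon that bears Se3. That ring carbon is no labelled atom and stands next to none; the ring separates the group from Se3.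

A difference of 1.0 kcal/mol or less is too close to call; above that, the lower reaction energy is the more negative or less positive one; the four numbers rest on the structures optimised at B3LYP-D3(BJ)/def2-SVP, on which the harmonic frequencies are computed at the same level; the four reaction energies are computed at B3LYP-D3(BJ)/def2-SVP for the gas phase; right-hand side less left-hand side, taken between the separate, relaxed molecules of the two sides: that is either member's reaction energy; each free energy is that of ideal gases at 1 atm and 298.15 K; both reactions split one molecule into two; the entropy gained with the new free motion enters only the free energy, with a minus sign.

Taken in electronic energy, the reaction energy is 7.0 kcal/mol in the methoxy member's case and 5.0 kcal/mol in the acetyl member's: a difference of 2.0 kcal/mol, and the acetyl member lies lower.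

In free energy the reaction energy of the methoxy member is -6.9 kcal/mol and that of the acetyl member -8.5 kcal/mol; the acetyl member's reaction energy is the lower of the two, by 1.6 kcal/mol.

The acetyl member's reaction energy less the methoxy member's equals the energy of an exchange on paper, in which the acetyl member's reaction runs forwards and the methoxy member's backwards.

Between electronic energy and free energy the shifts in reaction energy are -13.9 kcal/mol for the methoxy member, -13.5 kcal/mol for the acetyl member; the difference was -2.0 kcal/mol and becomes -1.6 kcal/mol: a change of 0.4 kcal/mol.

For this class the count runs over 67 pairs, which draw on 71 reactions: this change of the kind of energy shifts a reaction energy by 15.4 kcal/mol and the difference within a pair by 0.7 kcal/mol, median sizes; in eight pairs out of ten the difference changes by at most 1.5 kcal/mol; of 49 pairs with a lower member in electronic energy, that member is still the lower in free energy in 42, the other one in 1, and the call is too close in 6; this pair was itself counted for the class.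

In the case of one more pair from this class, take the difference as it stands in electronic energy and use that value in free energy: eight pairs out of ten stay within 1.5 kcal/mol; the ranking is kept in 42 of 49 ranked pairs; for a single reaction energy the median shift is 15.4 kcal/mol: at least twice a difference's 0.7 kcal/mol; the accuracy of the harmonic treatment is not what these counts test.

This pair's own difference changes by 0.4 kcal/mol between the two settings, within the rule's 1.5 kcal/mol; the acetyl member stays the lower member, in electronic energy and in free energy.

How often such an estimate holds was counted on some computed cases of the class; for further cases it may hold less often.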